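What has to happen to the bonds in `CC[CH2:7][C:3](=O)[NH2:4]>>CC[CH3:7].O=[C:3]=[NH:4]`, and what barrier should I allow for this step?

Start with the bonds themselves: C7-H4 has to form, N4-H4 and C7-C3 have to break, and C3-N4 rises to a double bond. Its class: steps of two public data sets, computed anew, in which bonds between the same elements form, break and change their order in the same pattern.

Now take the reactant atom by atom. `CC[CH2:7][C:3]([NH2:4])=O` is butanamide, a straight chain of four carbons that ends in a primary amide group. C3 is the carbonyl carbon: it carries a double bond to oxygen, a single bond to N4 and a single bond to C7. N4 bears two hydrogens, and H4 is one of them. The other hydrogen stays on N4 as drawn. C7 is a methylene carbon, and beyond it stands an ethyl group, whose bonds are unchanged in this step. The carbonyl oxygen stays double-bonded to C3.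

H4 is the atom that moves between heavy atoms: it leaves N4 and ends on C7. The chain is cut between C7 and C3, and one neutral molecule gives two neutral molecules. At the saddle point the reacting atoms C7, C3, N4 and H4 form a ring of four atoms.

What is new in the products is this. C7 now bears the former H4 and three hydrogens in all, as an end carbon of propane, `CCC`. C3 now bears two double bonds, one to oxygen and one to N4, in isocyanic acid, `[NH:4]=[C:3]=O`, and N4 bears a single hydrogen.

Barriers from the minimum at the reactant end of the path, in electronic energy, in the gas phase, on geometries optimised at B3LYP-D3(BJ)/def2-SVP. This step's barrier is 82.7 kcal/mol at B3LYP/def2-SVP and 82.6 kcal/mol at B3LYP-D3(BJ)/def2-SVP: it moves by -0.1 kcal/mol. Eight of ten of the 175 steps of its class computed alike show a move between -0.5 kcal/mol and +0.6 kcal/mol, with a median of 0.0 kcal/mol: this step lies inside that span. A small median move, 0.0 kcal/mol: what counts on a next step of this class computed alike is the allowance, 0.6 kcal/mol around the barrier at B3LYP/def2-SVP with the median added: it held in eight of ten or more of these steps. For this step too the sum came within the allowance: 82.7 kcal/mol, 0.1 kcal/mol from its barrier at B3LYP-D3(BJ)/def2-SVP; without the median added the miss is 0.1 kcal/mol; this step is itself among the 175 steps counted.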